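`[CoH:4]<-1(<-[C-]#[O+])(<-[P:1](c2ccccc2)(c2ccccc2)c2ccccc2)(<-[C-]#[O+])<-[CH2:5]=[CH:3]1CN(c1c(Br)cccc1Br)C1=NCCN1`

The organic partner is an allyl group on a nitrogen that also carries a dibromophenyl ring and an imidazoline ring, and its alkene C3-C5 is bound side-on to Co4, which also holds the hydride H4: `[CoH:4]<-1(<-[C-]#[O+])(<-[P:1](c2ccccc2)(c2ccccc2)c2ccccc2)(<-[C-]#[O+])<-[CH2:5]=[CH:3]1CN(c1c(Br)cccc1Br)C1=NCCN1>>[Co:4](<-[C-]#[O+])([CH2:5][CH2:3]CN(C1NCCN=1)c1c(cccc1Br)Br)(<-[C-]#[O+])<-[P:1](c1ccccc1)(c1ccccc1)c1ccccc1`. The step is a hydride shift from cobalt to the inner carbon of a bound alkene. In the starting complex Co4 holds triphenylphosphine and two carbon monoxide ligands. This is a single step of the cycle, from a complex taken as already formed. C3-H4 forms while Co4-H4 and Co4-C3 turn into an agostic contact. In the drawn product C5 is bonded to Co4, C3 to the former H4, and the side chain stays on C3. The origin of both energies and geometries is the neural network potential OrbMol v2; OrbMol v2 aims to copy ωB97M-V/def2-TZVPD, and a small network taught at this level on similar steps corrected energies and geometries alike. All three points were computed as singlets.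

The forecaster was given the drawing, the kind of step, the method and a note on the starting form, but no number. The forecaster read the start as a crowded metal hydride and reasoned that the strongly donating phosphine P1 loosened and enriched Co4-H4, leaving the hydride fairly ready to migrate. It judged that the carbon monoxide ligands drew electron density away and held the alkene only moderately. It reasoned that the alkene had to turn about its axis to bring C3 toward H4, giving up its best back-donation at some cost, while the phosphine and the large side chain on C3 added strain. It expected a moderate barrier overall. For the finish it expected an electron-poor alkyl with an open site, probably eased by a weak agostic contact. It judged that the new carbon-hydrogen bond and the lost hold on the alkene came out near balance, slightly uphill. It pictured the saddle point as a compact three-centre arrangement, early to middle, with Co4-H4 stretched only a little and C3-H4 still long.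

Gas-phase electronic energy is meant, measured from the first minimum. The step takes a climb of 4.1 kcal/mol to the saddle point. The barrier comes from one starting conformer. The step ends 4.4 kcal/mol below its start, which leaves 8.5 kcal/mol for the reverse step. The guess of 14.0 kcal/mol for the barrier turned out 9.9 kcal/mol too high. For end minus start the forecast came to 3.0 kcal/mol, 7.4 kcal/mol too high. Electronic energies contain no zero-point energy, while a hydrogen moves in this step. One arrangement of the ligands was computed, and no other reactive group of the molecule was tested. The alkene starts turned across the bond from Co4 to H4 and has not fully lined up at the saddle point. At the start P1 stands opposite H4 on Co4, and at the end it stands beside H4. C3-H4 passes from 1.67 Å at the top to 1.17 Å at the finish, and Co4-H4 stands at 1.49 Å at the top, against 1.46 Å at the outset and 1.73 Å at the finish. At the outset Co4-C3 is 2.13 Å, at the top 2.13 Å, at the finish 2.22 Å. At the end H4 and C3 are held by Co4 in an agostic contact, which the drawing omits. Co4-C5 is 2.07 Å at the top and 1.96 Å at the finish, and at the top C3-C5 is 1.40 Å; it is 1.38 Å at the outset and 1.49 Å at the finish. Co4-P1 is 2.22 Å at the outset, 2.18 Å at the top and 2.17 Å at the finish, and at the top the angle C5-Co4-H4 comes to 88°. The guess of 1.70 Å for C3-H4 at the transition state proved 0.03 Å too long, and the guess for Co4-H4 at the saddle point, 1.52 Å, ended up 0.03 Å too long. Which carbon ends on cobalt was set by the drawing and not found by the calculation.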